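`C[C@H:8](Br)[C:2](=[O:1])[CH:3]=[N+:4]=[N-:5]`

You have three bonds to settle here, C8-C3, C8-C2 and C3-N4, and this is the reaction that holds them: `C[C@H:8](Br)[C:2](=[O:1])[CH:3]=[N+:4]=[N-:5]>>C[C@H:8](Br)[CH:3]=[C:2]=[O:1].[N:4]#[N:5]`. The step drawn here, read from left to right, is a Wolff rearrangement. What do you start from? A diazoketone. C2 carries the carbonyl oxygen O1 and has two carbon neighbours, C8 on one side and C3 on the other. C3 bears one hydrogen and a double bond to N4, which has the positive formal charge, with the negative one on N5. What sits on C8? A bromine, a methyl group and a hydrogen, on a stereocentre. Now take the changes. C8-C2 breaks and C8-C3 forms: C8 passes from C2 to C3 with its bromine and methyl group. C3-N4 breaks. C2-C3 rises to a double bond, N4-N5 rises to a triple bond, and you end with a ketene and dinitrogen. Every structure stays as optimised in the gas phase; a solvent model changes the energy alone; one level serves throughout, B3LYP-D3(BJ)/def2-SVP, and the energies are electronic; as its zero a barrier has the reactant at its lowest located minimum. For this step a barrier of 44.6 kcal/mol in a conductor-like polarizable continuum model of acetonitrile stands beside one of 45.4 kcal/mol in the SMD (solvation model based on density) continuum model of acetonitrile: the change of model shifts the barrier by +0.8 kcal/mol. Among the steps counted for the class, 110 in all, the same change of model shifts the barrier by +0.6 kcal/mol in the median, and by +0.3 kcal/mol to +0.8 kcal/mol in eight of ten; this step is one of the counted; it lies at the upper edge of that span. Where a further step of this class comes in, the barrier in the SMD model of acetonitrile is estimated as the one in the conductor-like model of acetonitrile plus 0.6 kcal/mol, the margin being 0.3 kcal/mol, the farthest that the span runs from its median; the margin is as wide as the shift scatters in the class and says nothing of a model's accuracy. On the present step 44.6 kcal/mol plus 0.6 kcal/mol comes out at 45.2 kcal/mol; in the SMD model of acetonitrile the calculation finds 45.4 kcal/mol, and that leaves 0.2 kcal/mol, inside the margin; with nothing added the gap would be 0.8 kcal/mol. On the same geometries the more reliable ωB97M-V/def2-TZVP puts this step's gas-phase barrier 10.2 kcal/mol lower than B3LYP-D3(BJ)/def2-SVP does.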